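On seeing `CC(C)(C)O[C@:3](Oc1ccccc1)([N@@H+:8]1CCN(C(=O)c2cc3ccccc3o2)C[C@@H]1Cc1ccccc1)[O-:11].c1ccc[c:1](=[O:2])[nH:5]1>>c1cc(O[C@:3](OC(C)(C)C)([OH:11])[N:8]2CCN(C(=O)c3oc4c(c3)cccc4)C[C@@H]2Cc2ccccc2)ccc1.c1ccc[n:5][c:1]1[OH:2]`, the forecaster thought of the pyridone as a bifunctional shuttle.

What happens here is a proton relay by way of 2-pyridone which converts a zwitterionic tetrahedral adduct into the neutral form.

The drawing itself is plain to read. On the left C3 carries the tert-butoxy oxygen, the phenoxy oxygen, the ring nitrogen N8 and the oxygen O11. N8 bears H8 and a formal positive charge, and O11 bears a formal negative charge. The pyridone has H5 on N5 and the double-bonded O2 on C1. On the right O11 bears the former H5, O2 bears the former H8, and both formal charges are gone. Two bonds form, O11-H5 and H8-O2, and two break, N8-H8 and N5-H5.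

The forecaster reasoned that the separated charges on adjacent groups would make the reactant very unstable. It thought that the naked O11 would be a strong base and the proton on N5 fairly acidic. H5 should then move to O11 early and with almost no resistance. The forecaster judged the proton on N8 acidic too, because the attached carbon bore three electronegative oxygens. Once H5 had largely left, O2 should be much more basic and should draw H8 across. The forecaster pictured H5 largely moved and H8 in flight at the transition state. The forecaster assumed that the barrier would come mainly from a slight reorganisation of the cyclic array and from stretching N8-H8 and N5-H5. Neutralising the charges should release much energy, and the forecaster concluded that the transition state should be early with respect to H8. N8-H8 would then be stretched only moderately, and the forming H8-O2 contact would remain the longer of the two.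

The calculation speaks to these points one at a time.

The source of both geometries and energies is OrbMol v2, which is a neural network potential.

Counting starts at the minimum at the start of the path, in gas-phase electronic energy, unless noted; at the start of the path the molecules lie together as one complex.

For the step as a whole the calculation yields a 0.3 kcal/mol reaction energy from the first minimum to the last, where the products stay together as one complex. At this level, and between these complexes, the guess that neutralising the charges would release much energy did not hold. The height of the saddle point is the next question, and this step has a barrier that comes to 5.8 kcal/mol. The blind guess of 3.0 kcal/mol for the barrier ended up 2.8 kcal/mol too low. The path was followed from one starting conformer.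

N5 and O11 are the atoms on either side of H5. In the reactant H5 sits on N5, with N5-H5 at 1.05 Å at the path's start. The optimised saddle point has N5-H5 of length 1.51 Å in the transition state and an O11-H5 distance of 1.06 Å at the transition state. In the product O11 holds the former H5, with O11-H5 of length 0.99 Å at the path's end.

GFN2-xTB provided the bond orders, of Wiberg's kind. For H5 the transition state shows an O11-H5 bond order of 0.64 in the transition structure and an N5-H5 bond order of 0.21. The heavy atoms have their own entries. In the drawing O2-C1 falls to a single bond, while C3-O11 is a single bond on both sides. At the saddle point the computation gives a C3-O11 bond order of 1.08 and an O2-C1 bond order of 1.32.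

That leaves H8, the proton between N8 and O2. At the transition state its two bonds have an N8-H8 bond order of 0.58 and an H8-O2 bond order of 0.30. The distances complete the account of this proton. On the nitrogen side the reactant has N8-H8 measuring 1.05 Å at the reactant end of the path, and the transition state has N8-H8 at 1.16 Å in the transition state. The forecast of 1.18 Å for N8-H8 proved 0.02 Å too long. On the oxygen side the product has H8-O2 of length 1.00 Å at the path's product end, and the transition state has H8-O2 measuring 1.37 Å at the saddle. The forecast of 1.35 Å for H8-O2 turned out 0.02 Å too short. The potential imitates ωB97M-V in def2-TZVPD. A correction fitted to DFT on similar steps lowered the energy of the saddle point by three tenths of a kcal/mol.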